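The methyl member: `C[C:3]#[N+:7][CH2-:6].CC(C)(Br)[CH:2]=[O:4]>>CC(C)(Br)[C@@H:2]1[C:3](C)=[N:7][CH2:6][O:4]1`. The hydrogen member: `[CH:3]#[N+:7][CH2-:6].CC(C)(Br)[CH:2]=[O:4]>>CC(C)(Br)[C@@H:2]1[CH:3]=[N:7][CH2:6][O:4]1`. The pair shown is made of two reactions of a single class: from left to right as drawn, a 1,3-dipolar cycloaddition of a nitrile ylide to a carbonyl group each time.

The single change between the two structures lies on C3: the methyl member bears a methyl group on that atom, the hydrogen member a hydrogen atom. Each left-hand side holds two molecules. One is the nitrile ylide, a chain of C3, N7 and C6 with a formal positive charge on N7 and a formal negative charge on the methylene carbon C6. The other is an aldehyde, whose carbonyl carbon C2 is double-bonded to O4 and joined to a carbon bearing bromine and two methyl groups. Each right-hand side holds one molecule, with a five-membered ring that runs C2, C3, N7, C6, O4 and back to C2. In both members two bonds form: C3-C2 and C6-O4 are new on the right-hand side. C2-O4 drops to a single bond, the carbon-nitrogen triple bond of the ylide stands as a double bond in the ring, and the two formal charges are gone. On the left-hand side the changed group sits on C3, the end of the ylide, an atom whose bonds change. On the right-hand side it sits on C3 as well, the ring carbon bonded to C2 and double-bonded to nitrogen.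

Either member's reaction energy is a difference between the separate, relaxed molecules of the two sides: right-hand side less left-hand side; the level B3LYP-D3(BJ)/def2-SVP and electronic energy are common to the four reaction energies; which member has the lower, that is the more negative, reaction energy is said only for differences above 1.0 kcal/mol; the four numbers rest on the structures optimised in the gas phase. The methyl member has a reaction energy of -58.2 kcal/mol in the gas phase, the hydrogen member one of -56.7 kcal/mol; the methyl member's reaction energy is the lower of the two, by 1.5 kcal/mol. In a conductor-like polarizable continuum model of acetonitrile, -56.0 kcal/mol is computed as the reaction energy of the methyl member, -54.2 kcal/mol as that of the hydrogen member: a difference of 1.8 kcal/mol, and the methyl member lies lower. The hydrogen member's reaction energy less the methyl member's equals the energy of an exchange on paper, in which the hydrogen member's reaction runs forwards and the methyl member's backwards. The shifts from the gas phase to the conductor-like model of acetonitrile are +2.2 kcal/mol (the methyl member) and +2.5 kcal/mol (the hydrogen member); the difference between the two changes by 0.3 kcal/mol, from +1.5 kcal/mol to +1.8 kcal/mol. In this class, where 35 pairs of 33 reactions are counted, a pair's difference changes by a median of 0.3 kcal/mol, against 2.2 kcal/mol for a reaction energy alone, both as sizes; in eight pairs out of ten the change is 0.6 kcal/mol or less; a lower member is named in the gas phase in 25 pairs; in the conductor-like model of acetonitrile that member stays lower in 23, gives way in none, and the call is too close in 2; this pair is part of that count. On a further pair from this class, estimate the difference in the conductor-like model of acetonitrile by the one in the gas phase; eight times out of ten the two lie within 0.6 kcal/mol; in 23 of the 25 ranked pairs the lower member stays the same; for a single reaction energy the median shift is 2.2 kcal/mol, two times the difference's 0.3 kcal/mol or more; whether the continuum model is right in itself, these counts do not say. The rule, applied to this pair, misses by 0.3 kcal/mol, within the 0.6 kcal/mol allowed; the methyl member stays the lower member, in the gas phase and in the conductor-like model of acetonitrile.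

How often such an estimate holds was counted on some computed cases of the class; for further cases it may hold less often.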